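Look at what hangs on the reacting atoms in `CO[C:5]([O:2][CH2:6][C:3](C(C)C)=[CH2:8])=[S:1]>>CO[C:5](=[O:2])[S:1][CH2:8][C:3](C(C)C)=[CH2:6]`. C5 carries a methoxy group, a double bond to the sulfur S1 and a single bond to the oxygen O2. O2 is joined to the methylene carbon C6. C6 is joined to C3, and C3 bears an isopropyl group and a double bond to the methylene end C8.

As drawn, from left to right, this step is a concerted [3,3] rearrangement of an O-allylic thiono compound to the S-allylic thiolo compound.

On the drawn structures, S1-C8 forms and O2-C6 breaks. C5-O2 rises to a double bond and S1-C5 drops to a single bond. C6-C3 rises to a double bond and C3-C8 drops to a single bond.

What would a chemist make of this before any calculation? The forecaster reasoned that the thione sulfur would act as a soft and polarizable nucleophilic end and that the allylic carbon-oxygen bond would be comparatively weak. That should make the top of the climb easier to reach than in shifts among carbon atoms alone. The forecaster thought that polar bonding at sulfur would give part of that ease back. For the overall energy, the forecaster reasoned that the step would trade a carbon-sulfur double bond and a carbon-oxygen single bond for a much stronger carbon-oxygen double bond and a carbon-sulfur single bond. The alkene would have the same substitution on both sides and should contribute little. The step should therefore run downhill.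

Now to the calculation, where the reacting atoms form a ring of six atoms at the saddle point, a chair. Energies are given in electronic energy at ωB97M-V/def2-TZVP//B3LYP-D3(BJ)/def2-SVP in the gas phase, unless something else is named, and a barrier is counted from the reactant at its lowest located minimum. The calculation arrives at a barrier in electronic energy above the reactant at its lowest located minimum at ωB97M-V/def2-TZVP//B3LYP-D3(BJ)/def2-SVP in the gas phase that comes to 32.4 kcal/mol. The blind forecast of 27.0 kcal/mol for the barrier in electronic energy above the reactant at its lowest located minimum at ωB97M-V/def2-TZVP//B3LYP-D3(BJ)/def2-SVP in the gas phase lies 5.4 kcal/mol under the calculated value.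

The minimum at the reactant end of the path is a second starting point, and from there the climb comes to a barrier in electronic energy above the minimum at the reactant end of the path at ωB97M-V/def2-TZVP//B3LYP-D3(BJ)/def2-SVP in the gas phase that comes to 29.0 kcal/mol.

Next comes the choice of method. Keeping the structures of the saddle point and of the minima on both sides as B3LYP-D3(BJ)/def2-SVP gave them, the barrier in electronic energy above the reactant at its lowest located minimum in the gas phase is 26.0 kcal/mol at B3LYP-D3(BJ)/def2-SVP, 25.2 kcal/mol at B3LYP-D3(BJ)/6-31G(d), 31.3 kcal/mol at ωB97X-D/6-311+G(d,p) and 32.4 kcal/mol at ωB97M-V/def2-TZVP. The yardstick for the next two comparisons is the level that made the geometries. With the basis set swapped, going from B3LYP-D3(BJ)/def2-SVP to B3LYP-D3(BJ)/6-31G(d)//B3LYP-D3(BJ)/def2-SVP, in electronic energy in the gas phase, moves the barrier, counted from the reactant at its lowest located minimum, by 0.8 kcal/mol, which counts as about the same. With functional and basis set both swapped, going from B3LYP-D3(BJ)/def2-SVP to ωB97X-D/6-311+G(d,p)//B3LYP-D3(BJ)/def2-SVP, in electronic energy in the gas phase, raises the barrier, counted from the reactant at its lowest located minimum, by 5.3 kcal/mol.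

Solvent comes last, in two continuum models for each of two solvents. Going from the gas phase to a conductor-like polarizable continuum model of acetonitrile at B3LYP-D3(BJ)/def2-SVP, in electronic energy, lowers the barrier, counted from the reactant at its lowest located minimum, by 2.2 kcal/mol, and going from the gas phase to the SMD (solvation model based on density) continuum model of acetonitrile at B3LYP-D3(BJ)/def2-SVP, in electronic energy, lowers the barrier, counted from the reactant at its lowest located minimum, by 2.0 kcal/mol. Going from the gas phase to a conductor-like polarizable continuum model of toluene at B3LYP-D3(BJ)/def2-SVP, in electronic energy, lowers the barrier, counted from the reactant at its lowest located minimum, by 1.1 kcal/mol, and going from the gas phase to the SMD (solvation model based on density) continuum model of toluene at B3LYP-D3(BJ)/def2-SVP, in electronic energy, moves the barrier, counted from the reactant at its lowest located minimum, by 0.7 kcal/mol, which counts as about the same.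

That leaves where the step leads. The path ends with a reaction energy in electronic energy between the minima at the two ends of the path at ωB97M-V/def2-TZVP//B3LYP-D3(BJ)/def2-SVP in the gas phase that comes to -14.0 kcal/mol. The same path also shows a reaction energy in electronic energy between the minima at the two ends of the path at B3LYP-D3(BJ)/def2-SVP in the gas phase that comes to -12.5 kcal/mol. The separated molecules show a reaction energy in electronic energy between the separate, relaxed molecules of the two sides at ωB97M-V/def2-TZVP//B3LYP-D3(BJ)/def2-SVP in the gas phase that comes to -15.3 kcal/mol. The blind forecast of -17.0 kcal/mol for the reaction energy in electronic energy between the separate, relaxed molecules of the two sides at ωB97M-V/def2-TZVP//B3LYP-D3(BJ)/def2-SVP in the gas phase lies 1.7 kcal/mol under the calculated value and counts as a hit.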